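The bonds that have to be made and broken can be read from the labelled reaction `C[c:1]1[n:11][n:9][cH:5][n:4][n:10]1.COC(=O)[CH:6]=[CH2:2]>>COC(=O)[C@@H:6]1[C@:1]2(C)[N:11]=[N:9][C@@H:5]([N:4]=[N:10]2)[CH2:2]1`. As drawn, from left to right, this step is a Diels-Alder reaction of an azine with an alkene. The azine `C[c:1]1[n:11][n:9][cH:5][n:4][n:10]1` is a methyltetrazine, a six-membered ring of four nitrogen atoms and two carbon atoms. Its ring runs through C1, N11, N9, C5, N4 and N10 and closes back on C1. C1 carries the methyl group, and C5 carries a hydrogen atom. The alkene `[CH2:2]=[CH:6]C(=O)OC` is methyl acrylate: C6 carries the methyl ester group and a hydrogen atom, and C2 is a methylene end. Two bonds form, C1-C6 and C5-C2, and each joins a ring carbon of the azine to a carbon of the alkene. The drawing has no bond that breaks outright, and no atom leaves. C6-C2 drops to a single bond. In the former azine ring, C1-N10, C1-N11, N4-C5 and N9-C5 each drop to a single bond, while N10-N4 rises to a double bond, as does N11-N9. The product `COC(=O)[C@H:6]1[CH2:2][C@H:5]2[N:9]=[N:11][C@:1]1(C)[N:10]=[N:4]2` is a bicycle with C1 and C5 as its bridgehead atoms. Three two-atom bridges link them, one through N11 and N9, one through N10 and N4, and one through C6 and C2. C1, C5 and C6 are stereocentres in the product as drawn. By reaction energy is meant the difference between the separate, relaxed molecules of the two sides; the comparison is of electronic energies in the gas phase; both levels are run on one set of geometries, from B3LYP-D3(BJ)/def2-SVP. At B3LYP/def2-SVP this step's reaction energy is -11.4 kcal/mol; at B3LYP-D3(BJ)/def2-SVP it is -21.0 kcal/mol: a shift of -9.6 kcal/mol. Among the 586 steps counted for this class, the shift has its median at -10.4 kcal/mol; -12.3 kcal/mol to -8.6 kcal/mol holds eight of ten; this step, one of those counted, lies inside that span. For a further step of this class, take 10.4 kcal/mol off its reaction energy at B3LYP/def2-SVP to estimate the one at B3LYP-D3(BJ)/def2-SVP, usually to within 1.9 kcal/mol (how far that span reaches from its median); the margin tells how well the one level can stand in for the other in this class, not how accurate either is. On this step: -11.4 kcal/mol less 10.4 kcal/mol gives -21.8 kcal/mol; the value computed at B3LYP-D3(BJ)/def2-SVP is -21.0 kcal/mol, a gap of 0.8 kcal/mol, inside the margin.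

How often such an estimate holds was counted on some computed cases of the class; for further cases it may hold less often.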